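I start with what is drawn in `[H]/[N:3]=[C:1](\OO)[CH:8](C)[CH2:9][CH3:4]`. C1 carries three things: the imine nitrogen N3, a hydroperoxy group, and the carbon C8. N3 has one hydrogen of its own. C8 carries a methyl group and an ethyl arm, C9 then C4. H4 sits on C4, the terminal carbon of that arm.

Now the products, `C/[CH:8]=[C:1](/OO)[NH2:3]` and `[CH2:4]=[CH2:9]`. H4 ends up on N3, which then holds two hydrogens. The ethyl arm leaves as ethene. I go through the bonds one at a time. N3-H4 forms. C4-H4 breaks. C8-C9 breaks. C9-C4 rises to a double bond. C8-C1 rises to a double bond. C1-N3 drops to a single bond. The hydroperoxy group and the methyl group keep all their bonds.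

I trace the reacting atoms: N3, C1, C8, C9, C4, H4, and back to N3. At the saddle point these atoms form a ring of six.

The saddle point and the minima on both sides were optimised at one level. Every other level is a single point on those geometries. How high is the barrier at the level of the geometries? What do the two other levels give for it? What does each give for the reaction energy?

I fix the convention once: the level is B3LYP-D3(BJ)/def2-SVP in the gas phase and the energies are given in electronic energy, unless something else is named; a barrier is counted from the minimum at the reactant end of the path.

Barriers come next, and on the geometries optimised at B3LYP-D3(BJ)/def2-SVP, the saddle point's and those of the minima on both sides, the barrier in electronic energy above the minimum at the reactant end of the path in the gas phase comes to 56.8 kcal/mol at B3LYP-D3(BJ)/def2-SVP, 57.9 kcal/mol at B3LYP/def2-SVP and 64.1 kcal/mol at ωB97M-V/def2-TZVP.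

I turn to the reaction energies. At the geometry's own level I find a reaction energy of 35.0 kcal/mol in electronic energy between the minima at the two ends of the path at B3LYP-D3(BJ)/def2-SVP in the gas phase. The next level yields a reaction energy of 33.4 kcal/mol in electronic energy between the minima at the two ends of the path at B3LYP/def2-SVP//B3LYP-D3(BJ)/def2-SVP in the gas phase. The third level returns a reaction energy of 36.8 kcal/mol in electronic energy between the minima at the two ends of the path at ωB97M-V/def2-TZVP//B3LYP-D3(BJ)/def2-SVP in the gas phase.

Only the shifts against the geometry's own level remain, in the same order of levels. For the one, in electronic energy in the gas phase, the change from B3LYP-D3(BJ)/def2-SVP to B3LYP/def2-SVP//B3LYP-D3(BJ)/def2-SVP raises the barrier, counted from the minimum at the reactant end of the path, by 1.2 kcal/mol. For the other, in electronic energy in the gas phase, the change from B3LYP-D3(BJ)/def2-SVP to ωB97M-V/def2-TZVP//B3LYP-D3(BJ)/def2-SVP raises the barrier, counted from the minimum at the reactant end of the path, by 7.3 kcal/mol.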